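Which bonds change in this step, what barrier does the calculation give for it, and what is to be allowed for on a next step of its class? In `C[Si](C)(C)/[CH:9]=[CH:4]/[CH2:2][O:1][C:5](C(F)(F)F)=[NH:3]>>C[Si](C)(C)[C@@H:9]([CH:4]=[CH2:2])[NH:3][C:5](C(F)(F)F)=[O:1]` a trimethylsilyl group sits on C9, one end of the C4-C9 double bond, and a trifluoromethyl group sits on C5, the carbon between O1 and N3. The step drawn here, read from left to right, is a [3,3]-sigmatropic rearrangement of an allylic imidate to an amide (the Overman type). The reactant is one chain of reacting atoms: C9 is doubly bonded to C4, C4 is joined to the methylene carbon C2, C2 is bound to O1, O1 is bound to C5, and C5 is doubly bonded to N3, which bears one hydrogen. C9 and C4 each bear one hydrogen, and the trimethylsilyl group and C2 stand trans across their double bond as drawn. N3 and C9, the two ends of this chain, are the atoms that become joined. N3-C9 forms and O1-C2 breaks. C5-O1 rises to a double bond, and C2-C4 rises to a double bond. N3-C5 drops to a single bond, and C4-C9 drops to a single bond. The hydrogen on N3 stays there, and the two substituent groups stay on their carbons. At the saddle point N3, C5, O1, C2, C4 and C9 form a ring of six atoms, a chair. In the product C9 is a stereocentre as drawn, bearing N3, the trimethylsilyl group, one hydrogen and a vinyl group made of C4 and C2, while C5 is now an amide carbonyl carbon with O1 as its oxygen. Electronic energies in the gas phase, barriers from the reactant at its lowest located minimum; both levels on geometries from B3LYP-D3(BJ)/def2-SVP. This step's barrier is 30.1 kcal/mol at B3LYP-D3(BJ)/def2-SVP and 29.5 kcal/mol at B3LYP-D3(BJ)/def2-TZVP: it moves by -0.6 kcal/mol. Among the 85 steps of its class computed alike the median move is -1.3 kcal/mol; between -2.3 kcal/mol and -0.1 kcal/mol lie eight of ten: this step lies inside that span. What to allow for on a next step of this class computed alike: 1.2 kcal/mol around the barrier at B3LYP-D3(BJ)/def2-SVP with the class's median added, as in eight of ten or more of these steps. On this step itself 30.1 kcal/mol with the median added gives 28.8 kcal/mol, 0.7 kcal/mol from the 29.5 kcal/mol at B3LYP-D3(BJ)/def2-TZVP: within that allowance; without the median added the miss is 0.6 kcal/mol; this step is one of the 85 steps counted.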